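`C/[N+:3]([CH2-:6])=[CH:7]/[C:1](C)=O.C/[CH:4]=[CH:9]\CC#N`

Both reactions share the alkene `C/[CH:4]=[CH:9]\CC#N`, with its methyl group on C4 and its cyanomethyl group on C9. Both also share the frame of the dipole: a methylene end C6, the middle atom N3 with its methyl group, and C7 at the other end. The acetyl case is drawn in full as `C/[N+:3]([CH2-:6])=[CH:7]/[C:1](C)=O.C/[CH:4]=[CH:9]\CC#N>>C[N:3]1[CH2:6][C@H:9](CC#N)[C@H:4](C)[C@H:7]1[C:1](C)=O`. C7 bonds to C4 and C6 bonds to C9, so C7-C4 and C6-C9 form in the same step and a ring of five atoms closes: N3, C6, C9, C4 and C7.

What differs is the group on C7. The acetyl member starts from `[CH2-:6]/[N+:3](C)=[CH:7]\[C:1](C)=O`, the methyl member from `[CH2-:6]/[N+:3](C)=[CH:7]\C`. This group stands directly on an atom that gains a bond, while C6 carries the same hydrogens in both dipoles. What does the exchange do to the barrier? And which new bond answers to it: the one at C7, or the one at the other end of the dipole?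

The barrier is the place to start, and what follows is electronic energy at ωB97M-V/def2-TZVP on geometries from B3LYP-D3(BJ)/def2-SVP in the gas phase, with each barrier counted from the separated molecules, wherever nothing else is named. Each member's transition state is the endo one; the exo paths are not compared here. In the calculation, from the acetyl member to the methyl member the barrier in electronic energy above the separated molecules at ωB97M-V/def2-TZVP//B3LYP-D3(BJ)/def2-SVP in the gas phase goes down by 4.5 kcal/mol, from 5.8 kcal/mol to 1.3 kcal/mol.

How far has each new bond come at the transition state? Here by bond order is meant the Wiberg bond order in the IAO basis, at B3LYP-D3(BJ)/def2-SVP. For the bond at the changed atom, C7-C4, the calculation finds that the share of its change in bond order that C7-C4 has made at the transition state of the acetyl member, 27%, and that at the transition state of the methyl member, 28%, are about the same.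

C6-C9 stands at the other end of the dipole, with N3 between C6 and C7. For this bond, the share of its change in bond order that C6-C9 has made at the transition state of the methyl member, 25%, is smaller than that at the transition state of the acetyl member, 38%. Within the methyl member, C7-C4 and C6-C9 are about equally far along at the transition state of the methyl member.

How do the two new bonds stand as a pair? Computed for both transition states, the mean share of their change in bond order that the two forming bonds have made at the transition state of the acetyl member, 33%, is larger than that at the transition state of the methyl member, 26%, and the transition state is early in both members. How evenly do they change? On this count, the synchronicity at the transition state of the methyl member, 0.95, is larger than that at the transition state of the acetyl member, 0.84.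

Where does the step end? The finished ring keeps the group on C7 in both cases, and the reaction energy in electronic energy between the separate, relaxed molecules of the two sides at ωB97M-V/def2-TZVP//B3LYP-D3(BJ)/def2-SVP in the gas phase for the methyl member, -72.5 kcal/mol, is lower than that for the acetyl member, -57.0 kcal/mol.

Which of these shares goes with the lower barrier in this pair?

In this pair the lower barrier in electronic energy above the separated molecules at ωB97M-V/def2-TZVP//B3LYP-D3(BJ)/def2-SVP in the gas phase goes with the smaller share of its change in bond order that C6-C9 has made at the transition state.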